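`CC(C)[N+:7](=[CH2:10])[CH-:1][CH:6]=[C:2](C)[CH3:5]`

Beside the reacting carbons C5 and C10 sit a second methyl group, on C2 next to the methyl carbon C5, and an isopropyl group, on N7 next to the methylene carbon C10: `CC(C)[N+:7](=[CH2:10])[CH-:1][CH:6]=[C:2](C)[CH3:5]>>CC(C)[N:7]([CH3:10])/[CH:1]=[CH:6]\[C:2](C)=[CH2:5]`.

The step drawn here, read from left to right, is a [1,6] shift of hydrogen from a methyl group, cis to the dipole on the far carbon of the vinyl group, to the methylene end of a vinyl azomethine ylide, giving an N-methyl-1-aminodiene.

The left side is one neutral molecule carrying two opposite formal charges, positive on N7 and negative on C1. The right side is one molecule with no formal charge, a diene whose amine nitrogen N7 stands on C1. C5 and C10 stand at the two ends of a chain of six atoms, running C5, C2, C6, C1, N7, C10. The one new bond on the product side is H5-C10, which makes C10 a methyl carbon on N7. The one bond gone is H5-C5, which makes C5 a terminal methylene carbon on C2. C5-C2 rises to a double bond and C2-C6 drops to a single bond; C6-C1 rises to a double bond and N7-C10 drops to a single bond. The C6-C1 double bond of the product is drawn cis, with N7 and C2 on the same side.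

Throughout this class one molecule becomes another; a single level serves throughout, B3LYP-D3(BJ)/def2-SVP in the gas phase, for geometries and harmonic frequencies too; both reaction energies are differences between the reactant and the product, each at its lowest located minimum, product side less reactant side; 298.15 K, every species an ideal gas at 1 atm; the entropy term means minus the temperature times the entropy of the product side less that of the reactant side, so lost entropy shows as a plus.

This step's reaction energy: -18.1 kcal/mol in electronic energy, -17.2 kcal/mol in free energy; the correction is +0.9 kcal/mol.

+0.2 kcal/mol is the entropy term by itself: with the count of molecules unchanged, translation carries over and rotation nearly so; what is left of the correction, +0.7 kcal/mol, is zero-point energy and thermal enthalpy.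

Class aside, over 17,607 computed steps in which one molecule becomes another, none larger than 26 non-hydrogen atoms, the median of the corrections is +0.1 kcal/mol and four in five fall between -1.6 kcal/mol and +3.1 kcal/mol; so the rule by the count of molecules reads, for a step of no known class: its electronic reaction energy unchanged, with 3.0 kcal/mol as the margin.

Taken by itself, this class has 127 counted steps with a median correction of +1.4 kcal/mol, and +0.3 kcal/mol to +2.5 kcal/mol holds four in five; this step's own correction lies inside that range.

To estimate the reaction energy in free energy of a further step of this class, add 1.4 kcal/mol to its electronic reaction energy and allow a margin of 1.1 kcal/mol (that range's widest reach from the median: at least four in five of the counted corrections are inside that margin); neither margin says how accurate a reaction energy is at this level: each measures the spread of the correction; 1.1 kcal/mol on a median correction of 1.4 kcal/mol: more than half: what the class adds for a further step is the direction of the correction more than a number.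

Here the rule by the count of molecules leaves -18.1 kcal/mol as it stands, and the calculation gives -17.2 kcal/mol: a gap of 0.9 kcal/mol, inside that rule's margin of 3.0 kcal/mol.

By the class's rule the estimate is -18.1 kcal/mol plus 1.4 kcal/mol, or -16.7 kcal/mol: a gap of 0.5 kcal/mol to the computed -17.2 kcal/mol, inside that rule's margin of 1.1 kcal/mol; of the two the class's rule lands nearer.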